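`C/[N+:4]([CH2-:6])=[CH:5]\C#N.CO[C:2](C)=[CH2:8]`

C5-C2 and C6-C8 are the two bonds to make, and you find both in this drawing: `C/[N+:4]([CH2-:6])=[CH:5]\C#N.CO[C:2](C)=[CH2:8]>>CO[C@:2]1(C)[C@@H:5](C#N)[N:4](C)[CH2:6][CH2:8]1`. As drawn, from left to right, this step is a 1,3-dipolar cycloaddition of an azomethine ylide to an alkene.

What do you have on the left? The azomethine ylide `[CH2-:6]/[N+:4](C)=[CH:5]/C#N` is a chain of three atoms: C5, N4 and C6. N4 carries the positive charge, a methyl group and a double bond to C5. C6 is a methylene end with the negative charge. C5 bears one hydrogen and the cyano group. The alkene `[CH2:8]=[C:2](C)OC` has a double bond from C2 to C8: C2 bears a methoxy group and a methyl group, and C8 is a methylene end. Which atom meets which? C5 bonds to C2 and C6 bonds to C8, so the two ends of the chain close onto the two ends of the alkene. C2-C8 drops to a single bond, and so does N4-C5. What is new in the product `CO[C@@:2]1(C)[CH2:8][CH2:6][N:4](C)[C@@H:5]1C#N`? You get a five-membered ring of N4, C5, C2, C8 and C6, with N4 now neutral and with C2 and C5 drawn as stereocentres.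

Measured from the separated molecules, the two barriers share one level, B3LYP-D3(BJ)/def2-SVP in the gas phase, which also gave geometries and harmonic frequencies; in this class two molecules meet at the saddle point. Vibrations keep half a quantum each even at absolute zero: the zero-point energy; its change on the way to the saddle point goes into the barrier. With zero-point energy the barrier of this step reads 4.2 kcal/mol, in electronic energy 2.8 kcal/mol: they differ by the correction, +1.4 kcal/mol. Over 62 counted steps of the class: a median correction of +1.6 kcal/mol, +1.2 kcal/mol to +1.8 kcal/mol for four in five; this step's correction lies inside that range. With 1.6 kcal/mol added, the electronic barrier met the barrier with zero-point energy within 0.4 kcal/mol in at least four of five counted steps; the same serves for a further step of the class. The rule's answer for this step is 4.4 kcal/mol, the calculated barrier 4.2 kcal/mol; they part by 0.2 kcal/mol: inside the margin.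

How often such an estimate holds was counted on some computed cases of the class; for further cases it may hold less often.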